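`c1ccc([C:7]#[N+:2][CH2-:8])cc1.COC(=O)OC[C:9]#[CH:6]`

Two bonds have to be made, C7-C6 and C8-C9, and none has to be broken, in the reaction `c1ccc([C:7]#[N+:2][CH2-:8])cc1.COC(=O)OC[C:9]#[CH:6]>>COC(=O)OC[C:9]1=[CH:6][C:7](c2ccccc2)=[N:2][CH2:8]1`. The step drawn here, read from left to right, is a 1,3-dipolar cycloaddition of a nitrile ylide to an alkyne. The nitrile ylide is a chain of three atoms, C7, N2 and C8. C7 carries a phenyl ring and is joined to N2 by a triple bond. N2 bears a formal positive charge and has C8 as its second neighbour. C8 is a methylene carbon with two hydrogens and a formal negative charge, and it forms the other end of the chain. The alkyne is terminal: C6 carries one hydrogen and is joined by a triple bond to C9. C9, the internal alkyne carbon, carries a methylene group, and the oxygen on that methylene group leads into a methyl carbonate. The labels pair the ends of the chain with the alkyne carbons: the phenyl-bearing C7 bonds to C6, the carbon with the hydrogen, and the methylene carbon C8 bonds to C9, the carbon with the carbonate side chain. The product holds a new ring of five atoms, closed by these two bonds and carrying no formal charges. In this ring a double bond joins C6 to C9, and a second double bond joins C7 to N2. C7 bears the phenyl ring, C6 one hydrogen, C8 two hydrogens and C9 the carbonate side chain. B3LYP-D3(BJ)/def2-SVP for energies, geometries and harmonic frequencies alike, ideal gases at 298.15 K and 1 atm each; in this class two molecules meet at the saddle point, and barriers count from the separated molecules. Zero-point energy, thermal enthalpy and entropy all change on the way up; the first two changes, and minus the temperature times the third, make the electronic barrier a free energy of activation. This step's barrier is 2.9 kcal/mol in electronic energy and 15.2 kcal/mol in free energy: a correction of +12.3 kcal/mol. Taken alone the entropy term amounts to +11.8 kcal/mol; joining two freely moving molecules into one unit at the saddle point trades translation and rotation for vibration. In the 167 steps counted for this class the median correction is +12.6 kcal/mol, four in five from +11.6 kcal/mol to +13.7 kcal/mol; this step's correction lies inside that range. To estimate a further step of this class, add 12.6 kcal/mol to its electronic barrier and expect to be within 1.1 kcal/mol, as for at least four in five counted steps. 2.9 kcal/mol plus 12.6 kcal/mol makes 15.5 kcal/mol; computed: 15.2 kcal/mol; the gap, 0.3 kcal/mol, lies inside the margin.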